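Class, here is today's step on the board: `C/[N:8]=[N+:1](\C)[N-:3]C(=O)C(F)(F)F.C[CH:5]=[CH2:6]>>C[N:8]1[N:1](C)[N:3](C(=O)C(F)(F)F)[C@@H:5](C)[CH2:6]1`.

The forecaster reasoned that the trifluoroacetyl group on N3 would draw the negative charge of that nitrogen into its carbonyl, so N3 should be the less nucleophilic end of the nitrogen chain. Keep that thought in mind while we read the drawing.

As drawn, from left to right, this step is a 1,3-dipolar cycloaddition of an azimine to an alkene. Partner A is `C/[N:8]=[N+:1](\C)[N-:3]C(=O)C(F)(F)F`, which bears N1, N3 and N8, and partner B is `[CH2:6]=[CH:5]C`, which bears C5 and C6. You can see that N8 and N1 each carry a methyl group, that N3 carries the trifluoroacetyl group, that C5 carries a methyl group and that C6 is the methylene end. Two bonds form, N8-C6 and N3-C5. The product is a five-membered ring of three nitrogens and two carbons.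

What would the forecaster make of these two bonds? It argued that N3-C5 should be the longer one at the transition state, since a less nucleophilic N3 would have to bond to the more substituted carbon. N8-C6 should then be the shorter one, since N8 would be less encumbered electronically and would meet the unsubstituted carbon.

And how high should the climb be? The forecaster reasoned that the acyl group would activate partner A, and it assumed that partner B would be a weak but sufficient reaction partner. From there it guessed a value for the barrier above the complex of the two partners.

What about the look of the transition state? The forecaster pictured forming bonds still distant from their final lengths, together with an alkene already pyramidalized and a bent dipole. It concluded that the saddle point would sit centrally on the path.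

Now you can open the calculation. How many stages are there? The path has a single stage.

Take the geometry next, one bond at a time. The optimised structure has N8-C6 at 2.03 Å at the transition state. The forecast of 2.15 Å for N8-C6 came out 0.12 Å too long, which counts as a hit. Turn to the other new bond, and the same structure has N3-C5 at 2.22 Å. The forecast of 2.35 Å for N3-C5 came out 0.13 Å too long, which counts as a hit. For scale, you can compare the closed ring, with N8-C6 at 1.45 Å at the product end of the path and N3-C5 at 1.49 Å.

What about the energy? The level is ωB97M-V/def2-TZVP//B3LYP-D3(BJ)/def2-SVP in the gas phase and the energies are given in electronic energy, unless something else is named; a barrier is counted from the complex of the two partners. The ring closure comes with a -31.9 kcal/mol reaction energy in electronic energy between the minima at the two ends of the path at ωB97M-V/def2-TZVP//B3LYP-D3(BJ)/def2-SVP in the gas phase. For the climb to the saddle point, the calculation gives a barrier in electronic energy above the complex of the two partners at ωB97M-V/def2-TZVP//B3LYP-D3(BJ)/def2-SVP in the gas phase that comes to 19.0 kcal/mol. The blind forecast of 14.0 kcal/mol for the barrier in electronic energy above the complex of the two partners at ωB97M-V/def2-TZVP//B3LYP-D3(BJ)/def2-SVP in the gas phase came out 5.0 kcal/mol too low.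

Where do the electrons go? You need one convention here. Bond orders are Wiberg bond orders in the IAO basis and charges are IAO charges, at B3LYP-D3(BJ)/def2-SVP. Look at the frontier orbitals of the two partners: the gap from the HOMO of partner A to the LUMO of partner B at B3LYP-D3(BJ)/def2-SVP, 7.6 eV, is larger than the gap from the HOMO of partner B to the LUMO of partner A at B3LYP-D3(BJ)/def2-SVP, 4.3 eV. And the charge on each partner? Partner A has taken up 0.14 e of charge at the transition state, and partner B has given up 0.14 e of charge at the transition state.

Last question: how far have the bonds come? The saddle point shows an N8-C6 bond order of 0.45 at the transition state and an N3-C5 bond order of 0.30. On the bonds already present in the partners, you read an N8-N1 bond order of 1.32 and a C6-C5 bond order of 1.46. Bond by bond, N8-C6 has covered 45% of the way to its product bond order, and N3-C5 has covered 32% of the way to its product bond order. The two forming bonds have made 39% of their change in bond order on average, and the structure has a synchronicity of 0.84 at the transition state. The blind forecast that the transition state would be central does not hold: the saddle point is early.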